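`COC[C:9]#[N+:1][N-:3][C:6](C)=[CH2:5]`

Start with what hangs on the reacting atoms in the drawing. C9 is the carbon of the triple bond to N1, and it carries a methoxymethyl group, whose oxygen stands one carbon away from C9. N1 has the formal plus charge and its neighbour N3 the formal minus charge. N3 is joined to C6, which bears a methyl group and a double bond to C5, a methylene end with nothing on it but its two hydrogens. So the chain runs C9, N1, N3, C6, C5, with a substituent on C9 and on C6 and none on either nitrogen. The reaction as drawn is `COC[C:9]#[N+:1][N-:3][C:6](C)=[CH2:5]>>COC[C:9]1=[N:1][N:3]=[C:6](C)[CH2:5]1`. As drawn, from left to right, this step is a 1,5-electrocyclisation of an N-vinyl nitrile imine.

One bond is drawn as new: C9-C5 forms and joins the two ends of that chain, so a ring closes. The drawn product carries no formal charges and holds a five-membered ring. The drawing shifts other bonds too: C9-N1 goes from a triple bond to a double bond, N3-C6 rises to a double bond, and C6-C5 drops to a single bond. The methoxymethyl group and the methyl group stay as they are in the drawing.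

Anyone who wants to make this ring will ask the calculation where the top of the path lies and what the climb to it costs. For the energies that come now, the level is B3LYP-D3(BJ)/def2-SVP in the gas phase, the energies are given in electronic energy and a barrier is counted from the minimum at the reactant end of the path, unless something else is named. As for how far a bond has changed, the bond orders are of Wiberg's kind, in the IAO basis.

Watch C9 and C5, the two ends of the chain. Once 3% of the stretch of the path in which the bonds change lies behind, the electronic energy at B3LYP-D3(BJ)/def2-SVP in the gas phase has come to 12.7 kcal/mol above the minimum at the reactant end of the path; C9-C5 measures 2.65 Å (bond order 0.14).

Where does the transition state lie? The transition state is reached at 30% of the stretch of the path in which the bonds change. How high is that top? The path has a barrier that comes to 16.3 kcal/mol above the minimum at the reactant end of the path, in electronic energy at B3LYP-D3(BJ)/def2-SVP in the gas phase. Alongside it comes a barrier that comes to 13.4 kcal/mol above the minimum at the reactant end of the path, in electronic energy at ωB97M-V/def2-TZVP//B3LYP-D3(BJ)/def2-SVP in the gas phase.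

How far has the bond change come at that point? Judged by how far the bond change has come at the transition state, 25% (under 40% early, over 60% late), the transition state is early; the per cent of the stretch says where it lies on the way, which is another measure. At what point of the stretch does C9-C5 reach the midpoint of its change? C9-C5 is half changed at 49% of the stretch of the path in which the bonds change. Along the path the bonds change in one stage.

Back to the atoms C9 and C5. Once 97% of the stretch of the path in which the bonds change lies behind, the electronic energy at B3LYP-D3(BJ)/def2-SVP in the gas phase has come to 25.4 kcal/mol below the minimum at the reactant end of the path; C9-C5 measures 1.66 Å (bond order 0.95). The path goes on beyond the point at 97% of that stretch: the energy there is still 14.4 kcal/mol above the minimum at the product end of the path. The step as a whole has a reaction energy that comes to -39.8 kcal/mol between the minima at the two ends of the path, in electronic energy at B3LYP-D3(BJ)/def2-SVP in the gas phase. This step's reaction energy is better taken from ωB97M-V/def2-TZVP, which on the same geometries gives -51.0 kcal/mol.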